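I start with the drawing: `C[N:4]=[N+:8]=[N-:6].COC(=O)OC[C:5]#[CH:1]>>COC(=O)OC[c:5]1[n:4](C)[n:8][n:6][cH:1]1`. N4 carries a methyl group. N8 sits in the middle of the azide and N6 at its end. C5 carries the methylene of the methyl carbonate side chain. C1 carries only a hydrogen. The step drawn here, read from left to right, is a 1,3-dipolar cycloaddition of an azide to an alkyne. N4-C5 forms and N6-C1 forms. The product has a five-membered ring of three nitrogens and two carbons.

How high is the barrier? The forecaster judged the alkyne to be essentially unactivated. It reasoned that the carbonate sat too far from the triple bond to withdraw more than mildly. A large frontier-orbital gap should result, and the barrier should resemble that of a plain alkyl azide adding to a plain terminal alkyne. The forecaster expected some extra cost from the methyl on N4 landing next to the methylene on C5. And the reaction energy? The forecaster reasoned that two pi bonds would be traded for two sigma bonds and that a triazole ring would be gained. It expected a strongly exothermic step.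

Now I need numbers. Unless the sentence names something else, read every energy as electronic energy at ωB97M-V/def2-TZVP on geometries from B3LYP-D3(BJ)/def2-SVP in the gas phase and every barrier as measured from the separated molecules. I begin with a barrier of 18.1 kcal/mol at ωB97M-V/def2-TZVP//B3LYP-D3(BJ)/def2-SVP in the gas phase, in electronic energy, above the separated molecules. On the barrier, the blind forecast of 26.5 kcal/mol for the barrier in electronic energy above the separated molecules at ωB97M-V/def2-TZVP//B3LYP-D3(BJ)/def2-SVP in the gas phase lies 8.4 kcal/mol over the calculated value.

I keep the saddle point and change the kind of energy. Zero-point energy brings a barrier of 18.9 kcal/mol at ωB97M-V/def2-TZVP//B3LYP-D3(BJ)/def2-SVP in the gas phase, in electronic energy with zero-point energy, above the separated molecules. Enthalpy brings a barrier of 18.4 kcal/mol at ωB97M-V/def2-TZVP//B3LYP-D3(BJ)/def2-SVP in the gas phase, in enthalpy, above the separated molecules. Then free energy: I get a barrier of 30.7 kcal/mol at ωB97M-V/def2-TZVP//B3LYP-D3(BJ)/def2-SVP in the gas phase, in free energy (harmonic, 1 atm), above the separated molecules. The treatment of low modes after Grimme places each vibration's entropy between that of a harmonic oscillator and that of a free rotor, the softer the vibration the closer to the rotor, while zero-point energy and enthalpy stay harmonic. That treatment yields a barrier of 31.6 kcal/mol at ωB97M-V/def2-TZVP//B3LYP-D3(BJ)/def2-SVP in the gas phase, in free energy (low modes after Grimme, 1 atm), above the separated molecules. The other standard state brings a barrier of 28.8 kcal/mol at ωB97M-V/def2-TZVP//B3LYP-D3(BJ)/def2-SVP in the gas phase, in free energy (harmonic, 1 M), above the separated molecules. Both changes at once leave me with a barrier of 29.7 kcal/mol at ωB97M-V/def2-TZVP//B3LYP-D3(BJ)/def2-SVP in the gas phase, in free energy (low modes after Grimme, 1 M), above the separated molecules.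

Now I hold the geometries and change the level. One set of structures, the saddle point and the minima on both sides as optimised at B3LYP-D3(BJ)/def2-SVP, gives a barrier in electronic energy above the separated molecules in the gas phase of 12.5 kcal/mol at B3LYP-D3(BJ)/def2-SVP, 15.2 kcal/mol at PBE0-D3(BJ)/def2-TZVP, 16.3 kcal/mol at ωB97X-D/def2-SVP and 18.1 kcal/mol at ωB97M-V/def2-TZVP. From B3LYP-D3(BJ)/def2-SVP to PBE0-D3(BJ)/def2-TZVP//B3LYP-D3(BJ)/def2-SVP the barrier, counted from the separated molecules, rises by 2.7 kcal/mol; both barriers are in electronic energy in the gas phase. Then, from B3LYP-D3(BJ)/def2-SVP to ωB97X-D/def2-SVP//B3LYP-D3(BJ)/def2-SVP the barrier, counted from the separated molecules, rises by 3.8 kcal/mol; both barriers are in electronic energy in the gas phase.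

I turn to the continuum media last. The barrier, counted from the separated molecules, rises by 1.7 kcal/mol on the way from the gas phase into a conductor-like polarizable continuum model of acetonitrile, at B3LYP-D3(BJ)/def2-SVP, in electronic energy. Next, the barrier, counted from the separated molecules, moves by 0.5 kcal/mol on the way from the gas phase into the SMD (solvation model based on density) continuum model of acetonitrile, at B3LYP-D3(BJ)/def2-SVP, in electronic energy: the two values count as about the same. Finally, the barrier, counted from the separated molecules, moves by 0.3 kcal/mol on the way from the gas phase into the SMD (solvation model based on density) continuum model of toluene, at B3LYP-D3(BJ)/def2-SVP, in electronic energy: the two values count as about the same.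

Now the end of the path. The path closes with a reaction energy of -73.2 kcal/mol at ωB97M-V/def2-TZVP//B3LYP-D3(BJ)/def2-SVP in the gas phase, in electronic energy, between the minima at the two ends of the path. The separate molecules show a reaction energy of -78.3 kcal/mol at ωB97M-V/def2-TZVP//B3LYP-D3(BJ)/def2-SVP in the gas phase, in electronic energy, between the separate, relaxed molecules of the two sides. The geometry's own level reports a reaction energy of -71.7 kcal/mol at B3LYP-D3(BJ)/def2-SVP in the gas phase, in electronic energy, between the minima at the two ends of the path. The blind forecast of -58.0 kcal/mol for the reaction energy in electronic energy between the separate, relaxed molecules of the two sides at ωB97M-V/def2-TZVP//B3LYP-D3(BJ)/def2-SVP in the gas phase lies 20.3 kcal/mol over the calculated value.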